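Start with what is drawn, here the ethyl member: `C[C:3]#[N+:2][CH2-:4].CC[C:1]#[CH:6]>>CC[C:1]1=[CH:6][CH2:4][N:2]=[C:3]1C`. Take the first partner, `C[C:3]#[N+:2][CH2-:4]`. C3 carries a methyl group, N2 sits between C3 and C4, and C4 is a methylene end. The alkyne `CC[C:1]#[CH:6]` has the ethyl group on C1 and one hydrogen on C6. What must happen? C3-C1 forms and C4-C6 forms. Each product holds a ring of five atoms.

Now the second reaction: `C[C:3]#[N+:2][CH2-:4].c1cncc([C:1]#[CH:6])c1>>C[C:3]1=[N:2][CH2:4][CH:6]=[C:1]1c1cccnc1`. The first partner stays as it was. The alkyne is now `c1cncc([C:1]#[CH:6])c1`, with a 3-pyridyl group on C1 in place of the ethyl group. Where does the change sit, then? Directly on C1, an atom that takes on a new bond. C6, right beside it, carries its hydrogen in both reactions.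

What would you expect from the structures alone? The forecaster pictured the dipole as electron-rich, with its nucleophilic character at C4, a placement that is probably mistaken, since the more nucleophilic end of a simple nitrile ylide is usually the nitrile carbon, here C3. It reasoned that the reaction would be governed by how well the alkyne accepts electrons. The 3-pyridyl ring should lower the alkyne's acceptor orbital and spread the developing negative charge over the ring. The ethyl group was thought to be a weak donor that would raise that orbital. The forecaster expected the 3-pyridyl member to have the lower barrier, and it guessed a size for the gap between the two.

Unless something else is named, barriers are counted from the separated molecules and given in electronic energy, in the gas phase, at ωB97M-V/def2-TZVP//B3LYP-D3(BJ)/def2-SVP. The blind forecast that the 3-pyridyl member would have the lower barrier holds: the barrier in electronic energy above the separated molecules at ωB97M-V/def2-TZVP//B3LYP-D3(BJ)/def2-SVP in the gas phase for the ethyl member, 8.8 kcal/mol, is higher than that for the 3-pyridyl member, 6.6 kcal/mol. On the size of the gap, the blind forecast of 4.0 kcal/mol for the gap by which the 3-pyridyl member would lie below the other, both barriers taken in electronic energy above the separated molecules at ωB97M-V/def2-TZVP//B3LYP-D3(BJ)/def2-SVP in the gas phase, came out 1.8 kcal/mol too large, which counts as a hit. In the calculation, the barrier in electronic energy above the separated molecules at ωB97M-V/def2-TZVP//B3LYP-D3(BJ)/def2-SVP in the gas phase of the 3-pyridyl member lies 2.2 kcal/mol below that of the ethyl member.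

Turn now to the two transition states. The group stands on C1. The bond to ask about next is C3-C1. C3-C1 at the transition state of the 3-pyridyl member, 2.51 Å, is longer than that bond at the transition state of the ethyl member, 2.45 Å. And the other new bond, C4-C6? C4-C6 at the transition state of the 3-pyridyl member, 2.46 Å, is shorter than that bond at the transition state of the ethyl member, 2.50 Å.

Now set the two bonds of each member against each other. C3-C1 at the transition state of the ethyl member, 2.45 Å, is shorter than C4-C6, 2.50 Å. C3-C1 at the transition state of the 3-pyridyl member, 2.51 Å, is longer than C4-C6, 2.46 Å.

How far along are the bonds? You need the yardstick here: by bond order is meant the Wiberg bond order in the IAO basis, at B3LYP-D3(BJ)/def2-SVP. The mean share of their change in bond order that the two forming bonds have made at the transition state of the ethyl member, 19%, and that at the transition state of the 3-pyridyl member, 18%, are about the same. The transition state is early in both members. And bond against bond? At the transition state of the ethyl member, C4-C6 and C3-C1 are about equally far along.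

How evenly do the two bonds change? The synchronicity at the transition state of the ethyl member, 0.96, is larger than that at the transition state of the 3-pyridyl member, 0.81.

Where does the step end? The reaction energy in electronic energy between the separate, relaxed molecules of the two sides at ωB97M-V/def2-TZVP//B3LYP-D3(BJ)/def2-SVP in the gas phase for the ethyl member, -96.4 kcal/mol, and that for the 3-pyridyl member, -96.3 kcal/mol, are about the same.

Back to the barriers once more. The barrier in electronic energy above the separated molecules at B3LYP-D3(BJ)/def2-SVP in the gas phase for the 3-pyridyl member, 3.5 kcal/mol, is lower than that for the ethyl member, 6.4 kcal/mol.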